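Question: what barrier and what reaction energy does each of five levels of theory give for the step below?

The step as drawn is `C[C@H:5]1[CH:2]=[C:4](C2CCC2)[CH2:7][C:1]1=[O:6]>>C/[CH:5]=[CH:2]\[C:4](C1CCC1)=[CH2:7].[C-:1]#[O+:6]`. On the left stands a five-membered ring ketone. Its carbonyl carbon C1, double-bonded to O6, is bonded to C5, which bears a methyl group, and to the methylene carbon C7. The ring double bond joins C2 and C4, and C4 carries a cyclobutyl group. Reading across the arrow, C5-C1 and C7-C1 break, and C1 leaves with O6 as carbon monoxide. C5-C2 rises to a double bond, C4-C7 rises to a double bond, C1-O6 rises to a triple bond, and C2-C4 drops to a single bond. The diene on the right keeps the methyl group on C5 and the cyclobutyl group on C4. As drawn, from left to right, this step is a cheletropic loss of carbon monoxide from a cyclic ketone to a diene.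

The saddle point and the minima on both sides were optimised at B3LYP-D3(BJ)/def2-SVP in the gas phase, and the other levels are single points on those geometries. Two questions are open: how high is the barrier at each level, and how far does each level's number stand from that of the geometry's own level? Energies are given in electronic energy at B3LYP-D3(BJ)/def2-SVP in the gas phase, unless something else is named, and a barrier is counted from the reactant at its lowest located minimum.

The calculation puts the step at a 57.3 kcal/mol barrier in electronic energy above the reactant at its lowest located minimum at B3LYP-D3(BJ)/def2-SVP in the gas phase. Between the two sides it finds a reaction energy of 32.2 kcal/mol in electronic energy between the separate, relaxed molecules of the two sides at B3LYP-D3(BJ)/def2-SVP in the gas phase.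

Take B3LYP/def2-SVP next. The step here shows a 59.0 kcal/mol barrier in electronic energy above the reactant at its lowest located minimum at B3LYP/def2-SVP//B3LYP-D3(BJ)/def2-SVP in the gas phase. For the two sides the single points yield a reaction energy of 29.0 kcal/mol in electronic energy between the separate, relaxed molecules of the two sides at B3LYP/def2-SVP//B3LYP-D3(BJ)/def2-SVP in the gas phase. Going from B3LYP-D3(BJ)/def2-SVP to B3LYP/def2-SVP//B3LYP-D3(BJ)/def2-SVP, in electronic energy in the gas phase, raises the barrier, counted from the reactant at its lowest located minimum, by 1.7 kcal/mol.

What of B3LYP/6-31G(d)? Its single points give a 57.1 kcal/mol barrier in electronic energy above the reactant at its lowest located minimum at B3LYP/6-31G(d)//B3LYP-D3(BJ)/def2-SVP in the gas phase. The two sides are separated by a reaction energy of 28.6 kcal/mol in electronic energy between the separate, relaxed molecules of the two sides at B3LYP/6-31G(d)//B3LYP-D3(BJ)/def2-SVP in the gas phase. Going from B3LYP-D3(BJ)/def2-SVP to B3LYP/6-31G(d)//B3LYP-D3(BJ)/def2-SVP, in electronic energy in the gas phase, moves the barrier, counted from the reactant at its lowest located minimum, by 0.3 kcal/mol, which counts as about the same.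

M06-2X/def2-TZVP is the next level to ask about. Here the step meets a 58.4 kcal/mol barrier in electronic energy above the reactant at its lowest located minimum at M06-2X/def2-TZVP//B3LYP-D3(BJ)/def2-SVP in the gas phase. The two sides then show a reaction energy of 25.7 kcal/mol in electronic energy between the separate, relaxed molecules of the two sides at M06-2X/def2-TZVP//B3LYP-D3(BJ)/def2-SVP in the gas phase. Going from B3LYP-D3(BJ)/def2-SVP to M06-2X/def2-TZVP//B3LYP-D3(BJ)/def2-SVP, in electronic energy in the gas phase, raises the barrier, counted from the reactant at its lowest located minimum, by 1.1 kcal/mol.

The remaining level is ωB97X-D/6-311+G(d,p). Its single points give a 63.0 kcal/mol barrier in electronic energy above the reactant at its lowest located minimum at ωB97X-D/6-311+G(d,p)//B3LYP-D3(BJ)/def2-SVP in the gas phase. For the two sides they yield a reaction energy of 30.8 kcal/mol in electronic energy between the separate, relaxed molecules of the two sides at ωB97X-D/6-311+G(d,p)//B3LYP-D3(BJ)/def2-SVP in the gas phase. Going from B3LYP-D3(BJ)/def2-SVP to ωB97X-D/6-311+G(d,p)//B3LYP-D3(BJ)/def2-SVP, in electronic energy in the gas phase, raises the barrier, counted from the reactant at its lowest located minimum, by 5.7 kcal/mol.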